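I start with the ring in which the bonds change. The step as drawn is `CC[C:4]([CH:2]=[CH2:1])=[CH2:5].N#C[C:8]#[C:6]C#N>>CC[C:4]1=[CH:2][CH2:1][C:8](C#N)=[C:6](C#N)[CH2:5]1`. The step drawn here, read from left to right, is a Diels-Alder reaction with an alkyne as the dienophile. At the saddle point the reacting atoms form a ring of six atoms: C1, C2, C4, C5, C6 and C8. I walk round it on the drawn structures. C1 and C5 are the two methylene ends of the diene part. C4 is bonded to C2 and C5, and it carries the ethyl group. C6 and C8 are the alkyne carbons, each bearing a cyano group. C1-C8 forms. C5-C6 forms. C2-C4 rises to a double bond. C1-C2 drops to a single bond. C4-C5 drops to a single bond. C8-C6 is drawn triple on the left and double on the right.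

That is the bookkeeping of the bonds. Now the energy. The saddle point and the minima on both sides were optimised at B3LYP-D3(BJ)/def2-SVP, and I hold those geometries fixed. Each other level I take up is a single point on them. Three things are open. How high is the barrier at each level? What does the reaction energy come to at each? How far does each barrier stand from the one at the geometry's own level?

Unless something else is named, barriers are counted from the separated molecules and given in electronic energy, in the gas phase, at B3LYP-D3(BJ)/def2-SVP. I begin there. The calculation gives a 9.5 kcal/mol barrier above the separated molecules, in electronic energy at B3LYP-D3(BJ)/def2-SVP in the gas phase. For the whole step I note a -68.9 kcal/mol reaction energy between the separate, relaxed molecules of the two sides, in electronic energy at B3LYP-D3(BJ)/def2-SVP in the gas phase.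

I keep this functional and change the basis set alone. That yields a 10.9 kcal/mol barrier above the separated molecules, in electronic energy at B3LYP-D3(BJ)/def2-TZVP//B3LYP-D3(BJ)/def2-SVP in the gas phase. Beside it I write a -63.6 kcal/mol reaction energy between the separate, relaxed molecules of the two sides, in electronic energy at B3LYP-D3(BJ)/def2-TZVP//B3LYP-D3(BJ)/def2-SVP in the gas phase. With B3LYP-D3(BJ)/def2-SVP as the reference, B3LYP-D3(BJ)/def2-TZVP//B3LYP-D3(BJ)/def2-SVP gives a barrier, counted from the separated molecules, that is 1.4 kcal/mol higher, in electronic energy in the gas phase.

Now I change the functional and keep that basis set. The next one brings an 8.8 kcal/mol barrier above the separated molecules, in electronic energy at PBE0-D3(BJ)/def2-TZVP//B3LYP-D3(BJ)/def2-SVP in the gas phase. The step carries a -75.7 kcal/mol reaction energy between the separate, relaxed molecules of the two sides, in electronic energy at PBE0-D3(BJ)/def2-TZVP//B3LYP-D3(BJ)/def2-SVP in the gas phase. With B3LYP-D3(BJ)/def2-SVP as the reference, PBE0-D3(BJ)/def2-TZVP//B3LYP-D3(BJ)/def2-SVP moves the barrier, counted from the separated molecules, by no more than 0.7 kcal/mol, in electronic energy in the gas phase: the two values count as about the same.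

One more functional on the same basis set. Here I get a 14.4 kcal/mol barrier above the separated molecules, in electronic energy at M06-2X/def2-TZVP//B3LYP-D3(BJ)/def2-SVP in the gas phase. I note a -69.0 kcal/mol reaction energy between the separate, relaxed molecules of the two sides, in electronic energy at M06-2X/def2-TZVP//B3LYP-D3(BJ)/def2-SVP in the gas phase for the step. With B3LYP-D3(BJ)/def2-SVP as the reference, M06-2X/def2-TZVP//B3LYP-D3(BJ)/def2-SVP gives a barrier, counted from the separated molecules, that is 4.9 kcal/mol higher, in electronic energy in the gas phase.

The remaining functional I take with both basis sets, one after the other. I begin with the basis set of the geometry. That gives a 13.1 kcal/mol barrier above the separated molecules, in electronic energy at ωB97X-D/def2-SVP//B3LYP-D3(BJ)/def2-SVP in the gas phase. The step carries a -77.8 kcal/mol reaction energy between the separate, relaxed molecules of the two sides, in electronic energy at ωB97X-D/def2-SVP//B3LYP-D3(BJ)/def2-SVP in the gas phase. With B3LYP-D3(BJ)/def2-SVP as the reference, ωB97X-D/def2-SVP//B3LYP-D3(BJ)/def2-SVP gives a barrier, counted from the separated molecules, that is 3.6 kcal/mol higher, in electronic energy in the gas phase.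

Then the other basis set. I arrive at a 15.0 kcal/mol barrier above the separated molecules, in electronic energy at ωB97X-D/def2-TZVP//B3LYP-D3(BJ)/def2-SVP in the gas phase. For the step I write down a -72.1 kcal/mol reaction energy between the separate, relaxed molecules of the two sides, in electronic energy at ωB97X-D/def2-TZVP//B3LYP-D3(BJ)/def2-SVP in the gas phase. With B3LYP-D3(BJ)/def2-SVP as the reference, ωB97X-D/def2-TZVP//B3LYP-D3(BJ)/def2-SVP gives a barrier, counted from the separated molecules, that is 5.5 kcal/mol higher, in electronic energy in the gas phase.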